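The azide `Fc1ccc([N:4]=[N+:1]=[N-:8])cc1` has three nitrogens in a row: N4 carries the fluorophenyl ring, N1 stands in the centre and N8 is the bare terminal atom. The fluorine sits at the ring position para to N4. The alkyne `CS[C:9]#[C:3]C` has two different ends: C9 carries the methylthio group, with its sulfur bonded directly to the triple bond, and C3 carries a methyl group. The two molecules can meet in two orientations. Each orientation gives a five-membered ring of three nitrogens and two carbons.

On the methylthio-bearing carbon at substituted nitrogen path, drawn as `Fc1ccc([N:4]=[N+:1]=[N-:8])cc1.CS[C:9]#[C:3]C>>CS[c:9]1[n:4](-c2ccc(F)cc2)[n:1][n:8][c:3]1C`, N4-C9 forms and N8-C3 forms. Its product `CSc1c(C)nnn1-c1ccc(F)cc1` has the methylthio group and the fluorophenyl ring on neighbouring ring atoms. On the methylthio-bearing carbon at terminal nitrogen path, drawn as `Fc1ccc([N:4]=[N+:1]=[N-:8])cc1.CS[C:9]#[C:3]C>>CS[c:9]1[n:8][n:1][n:4](-c2ccc(F)cc2)[c:3]1C`, N4-C3 forms and N8-C9 forms. Its product `CS[c:9]1[n:8][n:1][n:4](-c2ccc(F)cc2)[c:3]1C` has the methyl group beside the fluorophenyl ring and the methylthio group on the carbon bonded to N8.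

The forecaster expected the alkyne to be strongly polarized. The forecaster reasoned that the sulfur lone pair would conjugate into the triple bond. It reasoned that C3 would become the nucleophilic end and C9 the electrophilic end. The forecaster judged that N8 should best accept a bond from a nucleophilic carbon. It thought that N4 would prefer to bond to an electron-poor carbon. The forecaster reasoned that N8 with C3 and N4 with C9 would be the favorable pairing. The forecaster argued that the opposite pairing would raise the barrier. The forecaster expected that the methylthio-bearing carbon at substituted nitrogen path would have the lower barrier.

The level is ωB97M-V/def2-TZVP//B3LYP-D3(BJ)/def2-SVP in the gas phase and the energies are given in electronic energy, unless something else is named; a barrier is counted from the separated molecules. The blind forecast that the methylthio-bearing carbon at substituted nitrogen path would have the lower barrier does not hold: the barrier in electronic energy above the separated molecules at ωB97M-V/def2-TZVP//B3LYP-D3(BJ)/def2-SVP in the gas phase on the methylthio-bearing carbon at substituted nitrogen path, 20.4 kcal/mol, and that on the methylthio-bearing carbon at terminal nitrogen path, 19.9 kcal/mol, are about the same.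

The transition states come next, and for them bond orders are Wiberg bond orders in the IAO basis and charges are IAO charges, at B3LYP-D3(BJ)/def2-SVP. In the path that joins C9 to N4, N4-C9 stands at 20% of its change in bond order at the transition state of the methylthio-bearing carbon at substituted nitrogen path, and N8-C3 stands at 25% of its change in bond order. At the transition state of the methylthio-bearing carbon at substituted nitrogen path, N8-C3 and N4-C9 are about equally far along. Crossing over to the pairing of C3 with N4, N4-C3 stands at 21% of its change in bond order at the transition state of the methylthio-bearing carbon at terminal nitrogen path, and N8-C9 stands at 23% of its change in bond order. N8-C9 and N4-C3 are about equally far along at the transition state of the methylthio-bearing carbon at terminal nitrogen path. As for where these saddle points lie on the way to the products, the transition state is early in both paths.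

Returning to the two barriers, the barrier in electronic energy above the separated molecules at ωB97M-V/def2-TZVP//B3LYP-D3(BJ)/def2-SVP in the gas phase of the methylthio-bearing carbon at terminal nitrogen path and that of the methylthio-bearing carbon at substituted nitrogen path lie 0.5 kcal/mol apart, which counts as about the same. The methylthio-bearing carbon at terminal nitrogen path and the methylthio-bearing carbon at substituted nitrogen path lie too close to name a winner.

Charges give a further view of the two saddle points. On the azide side, the two paths are about the same in the charge on N4 and the charge on N8, all at the transition state. The alkyne carbons carry charges of their own, and in each pair below C9 is the carbon bonded to sulfur. With the methylthio-bearing carbon at N4, the calculation has C9 with a charge of -0.20 e at the transition state of the methylthio-bearing carbon at substituted nitrogen path and C3 with a charge of -0.06 e. With the methylthio-bearing carbon at N8, the optimised structure has C9 with a charge of -0.23 e at the transition state of the methylthio-bearing carbon at terminal nitrogen path and C3 with a charge of -0.03 e.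

The products remain. For the overall change, the reaction energy in electronic energy between the separate, relaxed molecules of the two sides at ωB97M-V/def2-TZVP//B3LYP-D3(BJ)/def2-SVP in the gas phase on the methylthio-bearing carbon at substituted nitrogen path, -70.7 kcal/mol, and that on the methylthio-bearing carbon at terminal nitrogen path, -70.5 kcal/mol, are about the same. One further pair of barriers comes from the method used for the geometries. The barrier in electronic energy above the separated molecules at B3LYP-D3(BJ)/def2-SVP in the gas phase on the methylthio-bearing carbon at substituted nitrogen path, 14.3 kcal/mol, and that on the methylthio-bearing carbon at terminal nitrogen path, 14.5 kcal/mol, are about the same.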